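`CC(C)(C)[C:9]#[CH:3].C[S:2][OH:1]>>CC(C)(C)/[CH:9]=[CH:3]/[S@:2](C)=[O:1]`

`FC(F)(F)[C:9]#[CH:3].C[S:2][OH:1]>>C[S@@:2](/[CH:3]=[CH:9]/C(F)(F)F)=[O:1]`

The two reactions drawn here belong to one class: read from left to right, each is a syn addition of a sulfenic acid to an alkyne over five centres, giving the vinyl sulfoxide.

The single change between the two drawings is the group on C9: a tert-butyl group in the tert-butyl member, a trifluoromethyl group in the trifluoromethyl member. In both members the alkyne is terminal, with C9 triple-bonded to C3 and C3 carrying its own hydrogen. The changed group sits directly on C9, an atom that takes on a new bond. The partner is the same in both: `C[S:2][OH:1]`, with sulfur S2 bearing a methyl group and O1, and H1 on O1. Two bonds form and one breaks, the same in both members: C9-H1 and C3-S2 form, and O1-H1 breaks. C9-C3, triple in the alkyne, is double in the product, and S2-O1 goes from single to double. The products are the vinyl sulfoxides `C[S@:2](=[O:1])/[CH:3]=[CH:9]/C(C)(C)C` and `C[S@:2](=[O:1])/[CH:3]=[CH:9]/C(F)(F)F`, with the methyl group still on sulfur, O1 now the sulfoxide oxygen, and the changed group still on C9.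

All barriers here are electronic energies in the gas phase; gaps of 1.0 kcal/mol or less are left uncalled; each structure is the one optimised at B3LYP-D3(BJ)/def2-SVP, whatever the level of its energy; either member's barrier starts from the separated molecules.

The barriers at B3LYP-D3(BJ)/def2-SVP are 9.5 kcal/mol for the tert-butyl member and 3.3 kcal/mol for the trifluoromethyl member, a gap of 6.2 kcal/mol with the trifluoromethyl member as the lower.

At B3LYP-D3(BJ)/def2-TZVP one finds a barrier of 11.3 kcal/mol for the tert-butyl member and of 4.9 kcal/mol for the trifluoromethyl member: the two lie 6.4 kcal/mol apart, and the trifluoromethyl member has the lower barrier.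

From B3LYP-D3(BJ)/def2-SVP to B3LYP-D3(BJ)/def2-TZVP the tert-butyl member's barrier moves by +1.8 kcal/mol and the trifluoromethyl member's by +1.6 kcal/mol; the gap, the trifluoromethyl member's barrier less the tert-butyl member's, goes from -6.2 kcal/mol to -6.4 kcal/mol: a move of 0.2 kcal/mol.

Over 212 counted pairs, made of 169 reactions of this class, a gap moves by 0.3 kcal/mol in the median where a barrier moves by 1.8 kcal/mol (sizes alone), and by 0.6 kcal/mol or less in eight pairs of ten; counted over the 99 pairs whose gap is called at B3LYP-D3(BJ)/def2-SVP: the same order at B3LYP-D3(BJ)/def2-TZVP in 86, the other order in none, too close to call in 13; this pair is one of those counted.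

Where a further pair of the class comes in, what the gap is at B3LYP-D3(BJ)/def2-SVP serves as the estimate at B3LYP-D3(BJ)/def2-TZVP, and eight of ten stay within 0.6 kcal/mol of that; a single barrier is another matter: its median move, 1.8 kcal/mol, is at least twice the gap's, 0.3 kcal/mol; these numbers are on the change of level alone, not on how true either level is.

Worked on this pair: a move of 0.2 kcal/mol, within the allowance of 0.6 kcal/mol; and the order stands: the lower barrier is the trifluoromethyl member's at B3LYP-D3(BJ)/def2-SVP and at B3LYP-D3(BJ)/def2-TZVP.

How often such an estimate holds was counted on some computed cases of the class; for further cases it may hold less often.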